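`CC[CH:2]=[C:1]=O.CCC=[C:7]=[O:9]`

An ethyl group sits on C2 of `CC[CH:2]=[C:1]=O`, and C2 carries one hydrogen as well; its neighbour C1 is the central carbon of the ketene, double-bonded to C2 and to an oxygen atom and bearing no other substituent. The other reactant, `CCC=[C:7]=[O:9]`, is the same molecule with different labels: C7 is its central carbon, O9 is the oxygen on C7, and the ethyl group stands on the unlabelled carbon at the other end of the ketene unit, one atom away from C7. That unlabelled carbon also carries one hydrogen. The whole reaction as drawn is `CC[CH:2]=[C:1]=O.CCC=[C:7]=[O:9]>>CC/C=[C:7]1/[C@H:2](CC)[C:1](=O)[O:9]1`. The step drawn here, read from left to right, is a [2+2] cycloaddition of two ketenes to a 4-alkylidene beta-lactone (the diketene type).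

Two bonds form between the partners. C2-C7 is a new bond, joining the ethyl-bearing carbon of one ketene to the central carbon of the other. C1-O9 is a new bond, joining the central carbon of that same ketene to the oxygen of its partner. C2-C1 drops to a single bond, and C7-O9 drops to a single bond. Each partner thus gives two atoms to the ring of the product, `CC/C=[C:7]1\[O:9][C:1](=O)[C@H:2]1CC`, which is four-membered and runs C7, C2, C1, O9 and back to C7. In this product C2 bears a hydrogen, an ethyl group, C1 and C7, and it is drawn as a stereocentre with one defined configuration. C1 is a carbonyl carbon: the oxygen it carried as a ketene stays on it, outside the ring, and takes no part in the bond changes, while O9 joins it as the ring oxygen of the lactone. O9 now has two single bonds, to C1 and to C7. C7 stays double-bonded to the carbon that carries the second ethyl group, and this double bond stands outside the ring as the alkylidene group of the product. One ethyl group therefore ends on a ring carbon and the other on the alkylidene carbon.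

Counted from the complex of the two partners, the energies are electronic, at B3LYP-D3(BJ)/def2-SVP in the gas phase; how far a bond has come is measured by the share made of its change in Wiberg bond order from end to end of the path. This step's barrier is 20.9 kcal/mol and its reaction energy -28.4 kcal/mol. The saddle point in numbers: C2-C7 1.69 Å (bond order 0.67) and C1-O9 2.44 Å (bond order 0.14). On the mean the two forming bonds have come 40% of their way at the saddle point; the 251 steps of its class computed alike show a median of 33%, eight of ten between 26% and 44%: this step lies inside that span. Halved at the median of their reaction energies, -30.8 kcal/mol, these steps show a median of 28% at the saddle points of the more downhill half and of 39% in the other half: in this class the bonds have come less far at the saddle points of the more downhill steps; this step is of the less downhill half. Over 87 classes computed alike the classes' saddle points lie at a median of 27% in the most downhill third of the classes, by their median reaction energies (-107.9 kcal/mol to -31.5 kcal/mol), of 39% in the middle third and of 51% in the third at the uphill end (-9.5 kcal/mol to +39.7 kcal/mol); this step's class, at -30.8 kcal/mol, stands in the middle third; for related steps textbooks know this direction, the more downhill the earlier the saddle point, as the Hammond postulate. Of every 100 steps of this step's class 97 have the bond in C2-C7's place further along at the saddle point, 0 the one in C1-O9's place, and in 3 the two are level or no call can be made; in this step C2-C7 is the further along. Within 11 points of the median of this step's class: there lie eight of ten or more of its steps, and so much a next step of the class has to allow for; less far the more downhill that next step is.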